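`C[C:2](=[O:8])[C@H:5](C1CCC1)[SiH:9](C)C`

Let us start with what sits on the reacting atoms. C2 carries a methyl group and the carbonyl oxygen O8. Its neighbour C5 carries one hydrogen, a cyclobutyl ring and the silicon Si9, which bears two methyl groups and one hydrogen. Here is the reaction as drawn: `C[C:2](=[O:8])[C@H:5](C1CCC1)[SiH:9](C)C>>C/[C:2]([O:8][SiH:9](C)C)=[CH:5]\C1CCC1`.

As drawn, from left to right, this step is a 1,3-shift of a silyl group from carbon to oxygen.

So Si9-O8 forms and Si9-C5 breaks. C5-C2 gains double-bond character, and C2-O8 drops to a single bond.

What would one expect from these structures alone? The forecaster pictured Si9 partly bonded to both C5 and O8 in a single cyclic arrangement. It reasoned that the cost of that geometry and the partial breaking of the carbon-silicon bond must be paid before the silicon-oxygen bond is well formed. So the forecaster expected a costly climb. The forecaster argued that the step would trade a carbon-silicon bond and a carbonyl double bond for a silicon-oxygen bond and a carbon-carbon double bond. It reasoned that the much stronger silicon-oxygen bond would more than compensate for the lost carbonyl. It expected the product to lie clearly below the reactant.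

Now we need our terms: unless something else is named, an energy here is an electronic energy at ωB97M-V/def2-TZVP on geometries from B3LYP-D3(BJ)/def2-SVP in the gas phase, and a barrier is counted from the reactant at its lowest located minimum. The calculation finds a barrier in electronic energy above the reactant at its lowest located minimum at ωB97M-V/def2-TZVP//B3LYP-D3(BJ)/def2-SVP in the gas phase that comes to 30.2 kcal/mol. The blind forecast of 33.0 kcal/mol for the barrier in electronic energy above the reactant at its lowest located minimum at ωB97M-V/def2-TZVP//B3LYP-D3(BJ)/def2-SVP in the gas phase was 2.8 kcal/mol too high.

Let us walk through the kinds of energy from there. With the vibrational zero-point term we write a barrier in electronic energy with zero-point energy above the reactant at its lowest located minimum at ωB97M-V/def2-TZVP//B3LYP-D3(BJ)/def2-SVP in the gas phase that comes to 29.1 kcal/mol. Enthalpy brings us to a barrier in enthalpy above the reactant at its lowest located minimum at ωB97M-V/def2-TZVP//B3LYP-D3(BJ)/def2-SVP in the gas phase that comes to 28.8 kcal/mol. The harmonic free energy comes next, as a barrier in free energy (harmonic, 1 atm) above the reactant at its lowest located minimum at ωB97M-V/def2-TZVP//B3LYP-D3(BJ)/def2-SVP in the gas phase that comes to 29.2 kcal/mol. Treating the low modes differently, we have a barrier in free energy (low modes after Grimme, 1 atm) above the reactant at its lowest located minimum at ωB97M-V/def2-TZVP//B3LYP-D3(BJ)/def2-SVP in the gas phase that comes to 29.3 kcal/mol.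

The standard state of a free energy for a dissolved species is the reference concentration at which that species is counted, set on a molar scale where a gas uses a pressure. On that scale we write a barrier in free energy (harmonic, 1 M) above the reactant at its lowest located minimum at ωB97M-V/def2-TZVP//B3LYP-D3(BJ)/def2-SVP in the gas phase that comes to 29.2 kcal/mol. The low-mode treatment there gives a barrier in free energy (low modes after Grimme, 1 M) above the reactant at its lowest located minimum at ωB97M-V/def2-TZVP//B3LYP-D3(BJ)/def2-SVP in the gas phase that comes to 29.3 kcal/mol.

Where does the count begin? The path has a starting point of its own, and from there we see a barrier in electronic energy above the minimum at the reactant end of the path at ωB97M-V/def2-TZVP//B3LYP-D3(BJ)/def2-SVP in the gas phase that comes to 26.7 kcal/mol.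

Where does the step lead? We start with a -9.7 kcal/mol reaction energy in electronic energy between the minima at the two ends of the path at B3LYP-D3(BJ)/def2-SVP in the gas phase. We also have a -12.0 kcal/mol reaction energy in electronic energy between the minima at the two ends of the path at ωB97M-V/def2-TZVP//B3LYP-D3(BJ)/def2-SVP in the gas phase. The step has a -8.5 kcal/mol reaction energy in electronic energy between the separate, relaxed molecules of the two sides at ωB97M-V/def2-TZVP//B3LYP-D3(BJ)/def2-SVP in the gas phase. The blind forecast of -21.0 kcal/mol for the reaction energy in electronic energy between the separate, relaxed molecules of the two sides at ωB97M-V/def2-TZVP//B3LYP-D3(BJ)/def2-SVP in the gas phase was 12.5 kcal/mol too low.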